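Let us start with what is on the board: `COC(=O)C[N+:1](=[CH2:7])[O-:4].C/[CH:3]=[CH:6]/C(F)(F)F>>COC(=O)C[N:1]1[CH2:7][C@H:6](C(F)(F)F)[C@@H:3](C)[O:4]1`. On the left stands the nitrone `[CH2:7]=[N+:1]([O-:4])CC(=O)OC`: C7 is a bare methylene end, N1 carries the methylene with the ester group, and O4 is the oxygen end. Its partner `C/[CH:3]=[CH:6]/C(F)(F)F` has a methyl group on C3 and a trifluoromethyl group on C6. C7-C6 and O4-C3 form, C7-N1 drops to a single bond, C6-C3 drops to a single bond, and a five-membered ring closes. Now we make one change. We swap the alkene for `C/[CH:3]=[CH:6]/OC`, which keeps the methyl group on C3 and puts a methoxy group on C6. The nitrone stays as drawn, and the new group sits directly on an atom that gains a bond.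

The forecaster reasoned that methoxy would make C3 the nucleophilic end of its alkene and that joining C3 to the nitrone oxygen would waste that polarization. It reasoned that trifluoromethyl would make its alkene electron poor and that the same pairing would match donor to acceptor at both ends. The forecaster expected the trifluoromethyl member to have the lower barrier, and it guessed a definite size for the gap.

Unless something else is named, an energy here is an electronic energy at ωB97M-V/def2-TZVP on geometries from B3LYP-D3(BJ)/def2-SVP in the gas phase and a barrier is counted from the separated molecules. Each member's transition state is the endo one; the exo paths are not compared here. Endo and exo go by the alkene's methyl group here, and not by its trifluoromethyl or ether group. The blind forecast that the trifluoromethyl member would have the lower barrier holds: the barrier in electronic energy above the separated molecules at ωB97M-V/def2-TZVP//B3LYP-D3(BJ)/def2-SVP in the gas phase for the methoxy member, 18.3 kcal/mol, is higher than that for the trifluoromethyl member, 9.6 kcal/mol. On the size of the gap, the blind forecast of 2.5 kcal/mol for the gap by which the trifluoromethyl member would lie below the other, both barriers taken in electronic energy above the separated molecules at ωB97M-V/def2-TZVP//B3LYP-D3(BJ)/def2-SVP in the gas phase, came out 6.2 kcal/mol too small. Side by side, the barrier in electronic energy above the separated molecules at ωB97M-V/def2-TZVP//B3LYP-D3(BJ)/def2-SVP in the gas phase of the trifluoromethyl member lies 8.7 kcal/mol below that of the methoxy member.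

Now we go to the transition states and take the bonds one at a time. The bond orders are of Wiberg's kind, in the IAO basis, at B3LYP-D3(BJ)/def2-SVP. We begin at C6, the carbon that carries the changed group, and its new bond to the nitrone carbon. The share of its change in bond order that C7-C6 has made at the transition state of the methoxy member, 46%, is larger than that at the transition state of the trifluoromethyl member, 36%. Then we walk to the other end of the alkene, where the oxygen meets C3. The share of its change in bond order that O4-C3 has made at the transition state of the methoxy member, 38%, and that at the transition state of the trifluoromethyl member, 36%, are about the same. C7-C6 and O4-C3 are about equally far along at the transition state of the trifluoromethyl member. Now the two new bonds as a pair: the mean share of their change in bond order that the two forming bonds have made at the transition state of the trifluoromethyl member, 36%, is smaller than that at the transition state of the methoxy member, 42%. How evenly do they move? The synchronicity at the transition state of the methoxy member, 0.91, is smaller than that at the transition state of the trifluoromethyl member, 0.99. Where on the path do the two saddle points sit? The transition state of the trifluoromethyl member is early, and the transition state of the methoxy member is central.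

And where does the step end, at the ring `COC(=O)CN1C[C@H](C(F)(F)F)[C@@H](C)O1` and at its methoxy counterpart `COC(=O)CN1C[C@@H](OC)[C@H](C)O1`? The reaction energy in electronic energy between the separate, relaxed molecules of the two sides at ωB97M-V/def2-TZVP//B3LYP-D3(BJ)/def2-SVP in the gas phase for the methoxy member, -35.4 kcal/mol, is higher than that for the trifluoromethyl member, -40.0 kcal/mol. We close with a second pair of barriers: the barrier in electronic energy above the separated molecules at B3LYP-D3(BJ)/def2-SVP in the gas phase for the methoxy member, 12.3 kcal/mol, is higher than that for the trifluoromethyl member, 3.1 kcal/mol.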